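`CC[C@@H:2](C(F)(F)F)[C:1](=O)[CH:6]=[N+:4]=[N-:9]`

C2 carries a hydrogen, an ethyl group and a trifluoromethyl group, and its fourth bond runs to C1, the carbon of a ketone. C1 bears the carbonyl oxygen and, on its other side, C6. C6 carries one hydrogen and the diazo group, in which N4 stands between C6 and the terminal N9; as drawn, N4 has a formal positive charge and N9 a formal negative charge. C2 has four different substituents and is a stereocentre. The reaction as drawn is `CC[C@@H:2](C(F)(F)F)[C:1](=O)[CH:6]=[N+:4]=[N-:9]>>CC[C@@H:2](C(F)(F)F)[CH:6]=[C:1]=O.[N:4]#[N:9]`. As drawn, from left to right, this step is a Wolff rearrangement.

The left side is one molecule, a diazo ketone; the right side is two molecules, a ketene and dinitrogen. One bond forms and two break, and two further bonds change their order. At the diazo end, the C6-N4 bond breaks. N4 and N9 stand apart from the organic fragment as a neutral molecule, in which N4-N9 rises to a triple bond. At the ketone, the C2-C1 bond breaks. In the organic product, the C2-C6 bond is new, and C1-C6 rises to a double bond. This gives the ketene unit: C1 now bears C6 and the oxygen alone, and C6 bears C2 and its hydrogen. C2 keeps its hydrogen, its ethyl group and its trifluoromethyl group, and it remains a stereocentre, drawn with C6 in the place that C1 has on the left. As drawn, the ethyl and trifluoromethyl groups take no part in the bond changes.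

B3LYP-D3(BJ)/def2-SVP for energies, geometries and harmonic frequencies alike, an ideal gas at 298.15 K and 1 atm; in this class one molecule passes through the saddle point, and barriers count from the reactant at its lowest located minimum. The Gibbs free energy of activation is the electronic barrier plus the changes in zero-point energy and thermal enthalpy, plus the entropy term, which is minus the temperature times the change in entropy. This reaction's barrier: 44.4 kcal/mol in electronic energy, 38.9 kcal/mol in free energy; the correction is -5.5 kcal/mol. By itself the entropy term is -2.4 kcal/mol: on one molecule's way to the saddle point, translation and nearly all rotation stay as they were. Over 104 counted reactions of the class: a median of -4.9 kcal/mol, -5.6 kcal/mol to -3.6 kcal/mol for four in five; here it lies inside that range. Among these reactions a correction of -4.9 kcal/mol brought the electronic barrier to the one in free energy, within a margin of 1.3 kcal/mol, in at least four cases in five. 44.4 kcal/mol less 4.9 kcal/mol leaves 39.5 kcal/mol; computed: 38.9 kcal/mol; the gap, 0.6 kcal/mol, lies inside the margin. B3LYP-D3(BJ)/def2-SVP puts this step's electronic barrier too high: on the same geometries ωB97M-V/def2-TZVP gives 34.0 kcal/mol.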